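Let us begin with what sits on the reacting atoms. The ylide is `C/[N+:5]([CH2-:8])=[CH:9]\C`. C9 carries a methyl group and a hydrogen and is doubly bonded to N5, which carries a methyl group of its own and a formal positive charge. C8 is a bare methylene end with a formal negative charge. The alkyne is `COCC[C:4]#[CH:6]`. C6 is the terminal carbon, with its hydrogen, and C4 carries the methoxyethyl chain. So each molecule brings one substituted and one unsubstituted reacting carbon, and we can join them in two ways.

We draw the one way as `C/[N+:5]([CH2-:8])=[CH:9]\C.COCC[C:4]#[CH:6]>>COCC[C:4]1=[CH:6][C@@H:9](C)[N:5](C)[CH2:8]1`. Here C9-C6 forms and C8-C4 forms, and the product is `COCC[C:4]1=[CH:6][C@@H:9](C)[N:5](C)[CH2:8]1`. In this ring C6 stands between C4 and C9, so the chain and the methyl group sit on carbons with no bond between them. The other way we draw as `C/[N+:5]([CH2-:8])=[CH:9]\C.COCC[C:4]#[CH:6]>>COCC[C:4]1=[CH:6][CH2:8][N:5](C)[C@H:9]1C`. Here C9-C4 forms and C8-C6 forms, and the product is `COCC[C:4]1=[CH:6][CH2:8][N:5](C)[C@H:9]1C`. In this ring C4 and C9 are direct neighbours. The common ground is plain on the board: two carbon-carbon bonds form on each path, and each product has a five-membered ring. C9-N5 drops to a single bond on each path, C4 and C6 end up joined by a double bond, and N5 and C8 carry no formal charge in either product.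

What would one expect from the structures alone? The forecaster reasoned that joining C9 to C4 would bring the methyl group and the chain onto adjacent forming positions. It reasoned that the two groups would then have to pass each other. The forecaster thought that the other pairing would spread the substituents across the ring. The forecaster argued that the methyl group would raise the electron density and the frontier coefficient at C9, which is probably mistaken, as such a donor tends to push density and the larger HOMO coefficient to the far end, C8. It reasoned that the alkyl chain would push the larger acceptor coefficient onto C6, which is probably also mistaken, as the usual picture puts it, if anywhere, on the substituted carbon, C4. The forecaster judged that the best match of ends would therefore be C9 with C6 and C8 with C4. The forecaster expected that the substituted carbon at unsubstituted carbon path would have the lower barrier. It thought that the chain would perturb only weakly and that the methyl group would be small. The forecaster thought that the gap could be put at a definite figure.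

As for energies, here the level is ωB97M-V/def2-TZVP//B3LYP-D3(BJ)/def2-SVP in the gas phase, energies are told in electronic energy and a barrier is measured from the separated molecules, save where something else is named. Concerning the two barriers, the blind forecast that the substituted carbon at unsubstituted carbon path would have the lower barrier does not hold: the barrier in electronic energy above the separated molecules at ωB97M-V/def2-TZVP//B3LYP-D3(BJ)/def2-SVP in the gas phase on the substituted carbon at substituted carbon path, -1.4 kcal/mol, is lower than that on the substituted carbon at unsubstituted carbon path, -0.1 kcal/mol. The blind forecast of 2.0 kcal/mol for the gap by which the substituted carbon at unsubstituted carbon path would lie below the other, both barriers taken in electronic energy above the separated molecules at ωB97M-V/def2-TZVP//B3LYP-D3(BJ)/def2-SVP in the gas phase, came out 3.3 kcal/mol too large.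

Setting the two paths side by side on the board, the barrier in electronic energy above the separated molecules at ωB97M-V/def2-TZVP//B3LYP-D3(BJ)/def2-SVP in the gas phase of the substituted carbon at unsubstituted carbon path lies 1.3 kcal/mol above that of the substituted carbon at substituted carbon path. We write the outcome beside it: the substituted carbon at substituted carbon path is favoured over the substituted carbon at unsubstituted carbon path, of the paths computed.

Now we go back to the fork and look at each saddle point in turn. On each path the reacting atoms form a ring of five atoms at the transition state. The optimised structure of the one shows 2.56 Å for C9-C6 and 2.57 Å for C8-C4 at the transition state of the substituted carbon at unsubstituted carbon path. Read as a pair, C9-C6 at the transition state of the substituted carbon at unsubstituted carbon path, 2.56 Å, and C8-C4, 2.57 Å, are about the same. We also want to know how far each bond has come, and for that we fix our terms: bond orders are Wiberg bond orders in the IAO basis, at B3LYP-D3(BJ)/def2-SVP. With that in hand, C8-C4 and C9-C6 are about equally far along at the transition state of the substituted carbon at unsubstituted carbon path.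

The rival saddle point shows 2.58 Å for C9-C4 and 2.55 Å for C8-C6 at the transition state of the substituted carbon at substituted carbon path. The same question put to this structure gives the answer that C8-C6 and C9-C4 are about equally far along at the transition state of the substituted carbon at substituted carbon path. Looking along the two paths, the transition state is early in both paths. Comparing the two structures directly, the two paths are about the same in the mean share of their change in bond order that the two forming bonds have made and the synchronicity, all at the transition state.

We have two pairs of numbers left to put side by side on the board. For the two products, the reaction energy in electronic energy between the separate, relaxed molecules of the two sides at ωB97M-V/def2-TZVP//B3LYP-D3(BJ)/def2-SVP in the gas phase on the substituted carbon at unsubstituted carbon path, -89.6 kcal/mol, is higher than that on the substituted carbon at substituted carbon path, -91.6 kcal/mol. As a last entry, the barrier in electronic energy above the separated molecules at B3LYP-D3(BJ)/def2-SVP in the gas phase on the substituted carbon at substituted carbon path, -3.5 kcal/mol, is lower than that on the substituted carbon at unsubstituted carbon path, -2.3 kcal/mol.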